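A: The forecaster had the drawn structures and the list of changing bonds, and it had no number from the calculation. The reactant `[CH:1]1=[C:7](c2ccco2)[CH2:2][N:6]=[N:3][CH2:5]1` is a six-membered ring carrying a furyl group. Going round the ring, the atoms are C7, C1, C5, N3, N6 and C2, and the furyl group stands on C7.

B: What has to happen to that ring?

A: C2-N6 and C5-N3 break. Dinitrogen, `[N:6]#[N:3]`, leaves, and the diene `[CH2:5]=[CH:1][C:7](=[CH2:2])c1ccco1` remains. C2-C7 rises to a double bond, C1-C5 rises to a double bond, and C7-C1 drops to a single bond. N3-N6 rises to a triple bond.

B: What did the forecaster make of that?

A: The forecaster reasoned that six electrons would move in a closed loop through the ring. It argued that dinitrogen and the conjugated diene would give a very large driving force. It concluded that the transition state would be central, with both carbon-nitrogen bonds stretched but short of full separation.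

B: Does the furyl group enter?

A: The forecaster thought its influence on the two bonds would be indirect. It expected slight help for cleavage next to C7, with C2-N6 a little longer than C5-N3 at the transition state.

B: And a barrier?

A: The forecaster judged that this loss of dinitrogen should be an undemanding fragmentation on heating. It guessed one figure for the barrier.

B: Now the calculation. What happens to C2-N6?

A: The calculation has C2-N6 at 1.50 Å at the reactant end of the path and C2-N6 at 1.80 Å at the transition state. The forecast of 2.18 Å for C2-N6 was 0.38 Å too long.

B: And the other one?

A: The other breaking bond has C5-N3 at 1.50 Å at the reactant end of the path and C5-N3 at 1.88 Å at the transition state. The forecast of 2.12 Å for C5-N3 was 0.24 Å too long. The guess that C2-N6 would be a little longer than C5-N3 at the transition state does not hold: it is the shorter of the two.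

B: Now the look of the transition state.

A: By bond order is meant the Wiberg bond order in the IAO basis, by charge the IAO charge, at B3LYP-D3(BJ)/def2-SVP. The carbon frame shows a C2-C7 bond order of 1.23 at the transition state, a C1-C5 bond order of 1.33 and a C7-C1 bond order of 1.47. The nitrogen pair has an N3-N6 bond order of 2.36. Of the two breaking bonds, the bond order of C2-N6 at the transition state, 0.62, is larger than that of C5-N3, 0.55. C2-N6 has covered 36% of the way to its product bond order at the transition state, and C5-N3 has covered 43% of the way to its product bond order. On average the two breaking bonds stand at 39% of their change in bond order. The blind forecast that the transition state would be central does not hold: this is an early transition state.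

B: What do the two nitrogens carry?

A: The computed values start with N3 with a charge of -0.09 e at the reactant end of the path and N6 with a charge of -0.10 e. Next come N3 with a charge of -0.07 e at the transition state and N6 with a charge of -0.06 e.

B: That leaves the energies. Where do the products lie?

A: The level is ωB97M-V/def2-TZVP//B3LYP-D3(BJ)/def2-SVP in the gas phase and the energies are given in free energy (low modes after Grimme, 1 atm), unless something else is named; a barrier is counted from the reactant at its lowest located minimum. For the whole step the calculation gives a reaction energy of -48.4 kcal/mol in free energy (low modes after Grimme, 1 atm) between the separate, relaxed molecules of the two sides at ωB97M-V/def2-TZVP//B3LYP-D3(BJ)/def2-SVP in the gas phase.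

B: And the climb to the transition state?

A: The computed climb is a barrier in free energy (low modes after Grimme, 1 atm) above the reactant at its lowest located minimum at ωB97M-V/def2-TZVP//B3LYP-D3(BJ)/def2-SVP in the gas phase that comes to 11.7 kcal/mol. The blind forecast of 30.0 kcal/mol for the barrier in free energy (low modes after Grimme, 1 atm) above the reactant at its lowest located minimum at ωB97M-V/def2-TZVP//B3LYP-D3(BJ)/def2-SVP in the gas phase was 18.3 kcal/mol too high.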